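I have three drawn bonds to settle in `COC(OC)[S@@+:5]([CH2-:8])[C:3](C)(C)[CH3:6]>>COC(OC)[S:5][CH3:8].C[C:3](C)=[CH2:6]`: H6-C8 forms, H6-C6 breaks, C3-S5 breaks. That is my list. Now the left side, atom by atom. S5 carries the positive charge. It holds three carbons: C8, C3 and the central carbon of the dimethoxymethyl group. C8 carries the negative charge and two hydrogens of its own. C3 is bonded to S5, to two methyl groups and to C6. C6 is a methyl carbon, and H6 is one of its three hydrogens. So H6 has to move from C6 to C8, and C8 ends up as a methyl group on S5.

The right side has two molecules. One is the sulfide `COC(OC)[S:5][CH3:8]`, where S5 keeps C8 and the dimethoxymethyl group. The other is the alkene `[CH2:6]=[C:3](C)C`, where C6-C3 rises to a double bond. Neither molecule on the right carries a formal charge. The step drawn here, read from left to right, is an alpha',beta elimination of a free sulfonium ylide over five centres, the ylide carbon taking the beta hydrogen, giving an alkene and a sulfide.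

I fix my terms now, ahead of any distance or height. Unless something else is named, barriers are counted from the minimum at the reactant end of the path and given in electronic energy, in the gas phase, at B3LYP-D3(BJ)/def2-SVP. The bond orders are of Wiberg's kind, in the IAO basis and the charges are IAO charges.

I look at three pairs of atoms: H6 with C8, H6 with C6, C3 with S5. Once 25% of the stretch of the path in which the bonds change lies behind, the electronic energy at B3LYP-D3(BJ)/def2-SVP in the gas phase has come to 7.9 kcal/mol above the minimum at the reactant end of the path; H6-C8 measures 2.22 Å (bond order 0.07), H6-C6 measures 1.12 Å (0.89), C3-S5 measures 2.14 Å (0.58).

Where does the transition state lie? The transition state lies at 58% of the stretch of the path in which the bonds change. I stay with the same three pairs there: H6 with C8, H6 with C6, C3 with S5. Once 58% of the stretch of the path in which the bonds change lies behind, the electronic energy at B3LYP-D3(BJ)/def2-SVP in the gas phase has come to 10.8 kcal/mol above the minimum at the reactant end of the path; H6-C8 measures 1.77 Å (bond order 0.23), H6-C6 measures 1.20 Å (0.72), C3-S5 measures 2.42 Å (0.38). At 58% of that stretch the path is not yet at its end: the energy there lies 49.7 kcal/mol above the minimum at the product end of the path. The step comes with a reaction energy of -38.9 kcal/mol between the minima at the two ends of the path, in electronic energy at B3LYP-D3(BJ)/def2-SVP in the gas phase.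

How high is the barrier? The calculation gives a 10.8 kcal/mol barrier above the minimum at the reactant end of the path, in electronic energy at B3LYP-D3(BJ)/def2-SVP in the gas phase. Beside it stands a 19.3 kcal/mol barrier above the minimum at the reactant end of the path, in electronic energy at ωB97M-V/def2-TZVP//B3LYP-D3(BJ)/def2-SVP in the gas phase.

How far have the three drawn bonds come at the transition state? Early or late is judged here by the bond orders: on average the three forming and breaking bonds have come 32% of their way at the transition state (early under 40%, late over 60%), which makes it early; the place on the way, in per cent of the stretch, is a second measure.

And how does C3-S5 stand against H6-C6 at that point? At the transition state, C3-S5 is further along than H6-C6.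

That leaves the hydrogen itself. Do H6-C6 and H6-C8 change together or one after the other? Along the path H6-C6 and H6-C8 change together.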